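The forecaster could see the two drawn structures, the list of bonds that change, and the level and medium at which the question was put; it could see no energy, no length and no bond order from the calculation. The reactant is `C1O[C@H]2[C@H]3O[C@@H]1[C@H]32`, written with labels as `C1[C@@H]2O[C@@H]3[C@H:8]([O:4]1)[C@H:2]23`, and the product is `C1[C@@H]2O[C@H]([C-:8]=[O+:4]1)[CH2:2]2`. In the reactant, C8 and C2 are two corners of a three-membered carbon ring, and C8 also carries H8 and the ring oxygen O4. Going to the product, C8-C2 breaks, C8-H8 breaks and C2-H8 forms. C8 is left with two neighbours, O4 and one carbon, and the drawing gives it a formal negative charge next to a formally positive O4. The three reacting atoms C8, H8 and C2 make up a ring of three atoms at the transition state.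

The forecaster reasoned that the step would have to pay for two broken bonds while only one new bond is made. It reasoned that two features should ease this cost: the opening of the small fused rings, and the support that the oxygen lone pair should give to the divalent carbon. The forecaster thought that the reverse step, the closure of the three-membered ring, should be easy. It therefore expected the barrier to lie only a little above an unfavourable reaction energy. From the same energy balance, the forecaster concluded that the transition state should look like the product. The forecaster pictured C8-C2 as practically severed there. It expected H8 to be largely delivered to C2, with a C2-H8 distance only moderately stretched beyond a normal bond of that kind.

The geometry comes first. At the start, the calculation gives C8-C2 at 1.50 Å at the reactant end of the path and C8-H8 at 1.09 Å. At the saddle point it gives lengths of 1.34 Å for C2-H8 and 1.34 Å for C8-H8 and 1.87 Å for C8-C2 at the transition state. The finished bond in the product is C2-H8 at 1.10 Å at the product end of the path. The motion across the saddle point is described by a single imaginary frequency of 1301i cm-1. Within that mode, of the stretching of the three forming and breaking bonds in the imaginary mode, C2-H8 makes up 53%, and of the stretching of the three forming and breaking bonds in the imaginary mode, C8-C2 makes up 1%.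

How far has each bond changed at this point? For what comes next, charges are IAO charges and bond orders are Wiberg bond orders in the IAO basis, at B3LYP-D3(BJ)/def2-SVP. The calculation finds that C2-H8 has covered 46% of the way to its product bond order at the transition state. For the bond from which the hydrogen departs, C8-H8 has covered 49% of the way to its product bond order. For the ring bond, C8-C2 has covered 49% of the way to its product bond order. The bond to oxygen appears as O4-C8 with a bond order of 1.15. As a whole, on average the three forming and breaking bonds stand at 48% of their change in bond order, and the calculation assigns a synchronicity of 0.98 at the transition state. As to the course of the reaction, the path has a single stage. The charges on the carbon that is left divalent are a charge of 0.05 e on C8 at the reactant end of the path and a charge of -0.06 e on C8 at the transition state.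

The question of height remains. For the energies, the level is ωB97M-V/def2-TZVP//B3LYP-D3(BJ)/def2-SVP in the gas phase and the energies are given in electronic energy, unless something else is named; a barrier is counted from the minimum at the reactant end of the path. According to the calculation, the same saddle point gives a barrier in electronic energy above the minimum at the reactant end of the path in the gas phase of 61.1 kcal/mol at B3LYP-D3(BJ)/def2-SVP, 62.2 kcal/mol at M06-2X/def2-TZVP and 60.4 kcal/mol at ωB97M-V/def2-TZVP. The product end of the path corresponds to a reaction energy of 28.4 kcal/mol in electronic energy between the minima at the two ends of the path at ωB97M-V/def2-TZVP//B3LYP-D3(BJ)/def2-SVP in the gas phase. At this level, the barrier lies further above the reaction energy than the forecaster expected, so the reverse step is harder than it thought.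

The guesses can now be taken one at a time. On the height of the saddle point, the blind forecast of 48.0 kcal/mol for the barrier in electronic energy above the minimum at the reactant end of the path at ωB97M-V/def2-TZVP//B3LYP-D3(BJ)/def2-SVP in the gas phase came out 12.4 kcal/mol too low. On the bond to the migrating hydrogen, the blind forecast of 1.35 Å for C2-H8 at the transition state came out 0.01 Å too long, which counts as a hit. On the ring bond, the forecast of 2.25 Å for C8-C2 came out 0.38 Å too long. On the place of the saddle point along the path, the blind forecast that the transition state would be late does not hold: this is a central transition state.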